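Two bonds have to form and one has to break in `CO[Si:7]OC.COc1ccc([SiH3:5])cc1>>COc1ccc([SiH2:5][SiH:7](OC)OC)cc1`: Si7-Si5 and Si7-H5 form, and Si5-H5 breaks. The step drawn here, read from left to right, is an insertion of a silylene into the Si-H bond of a hydrosilane.

On the left, Si7 carries two methoxy groups as its only substituents. Si5 carries three hydrogens, H5 among them, and a benzene ring with a methoxy group at the opposite ring position. On the right, Si7 holds both methoxy groups, the former H5 and Si5, while Si5 keeps two hydrogens and the ring.

At which level was the saddle point between these two sides located? The saddle point and the minima on both sides were optimised at B3LYP-D3(BJ)/def2-SVP in gas phase. Every other level in this text is a single point on those geometries.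

Here the level is B3LYP-D3(BJ)/def2-SVP in the gas phase, energies are told in electronic energy and a barrier is measured from the separated molecules, save where something else is named.

What does going from the geometry's own level to each of the others do to the barrier? The levels come here one name after another. To begin, from B3LYP-D3(BJ)/def2-SVP to B3LYP/def2-SVP//B3LYP-D3(BJ)/def2-SVP the barrier, counted from the separated molecules, rises by 7.7 kcal/mol; both barriers are in electronic energy in the gas phase. Next, from B3LYP-D3(BJ)/def2-SVP to B3LYP-D3(BJ)/6-31G(d)//B3LYP-D3(BJ)/def2-SVP the barrier, counted from the separated molecules, moves by 0.1 kcal/mol: the two values count as about the same; both barriers are in electronic energy in the gas phase. The third single point carries a new name, and there from B3LYP-D3(BJ)/def2-SVP to M06-2X/6-31G(d)//B3LYP-D3(BJ)/def2-SVP the barrier, counted from the separated molecules, moves by 0.9 kcal/mol: the two values count as about the same; both barriers are in electronic energy in the gas phase. The fourth keeps that functional and takes another basis set. With that basis set, from B3LYP-D3(BJ)/def2-SVP to M06-2X/def2-TZVP//B3LYP-D3(BJ)/def2-SVP the barrier, counted from the separated molecules, moves by 0.1 kcal/mol: the two values count as about the same; both barriers are in electronic energy in the gas phase. To close the series, from B3LYP-D3(BJ)/def2-SVP to PBE0-D3(BJ)/def2-SVP//B3LYP-D3(BJ)/def2-SVP the barrier, counted from the separated molecules, falls by 5.1 kcal/mol; both barriers are in electronic energy in the gas phase.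

How high, then, is the barrier at each level? Level after level on the same structures (the saddle point and the minima on both sides, from B3LYP-D3(BJ)/def2-SVP), the barrier in electronic energy above the separated molecules in the gas phase reads 22.3 kcal/mol at B3LYP-D3(BJ)/def2-SVP, 30.0 kcal/mol at B3LYP/def2-SVP, 22.4 kcal/mol at B3LYP-D3(BJ)/6-31G(d), 23.2 kcal/mol at M06-2X/6-31G(d), 22.4 kcal/mol at M06-2X/def2-TZVP and 17.2 kcal/mol at PBE0-D3(BJ)/def2-SVP.

What about the two ends of the step, the separate molecules on the left and on the right? Here the calculation has a -28.5 kcal/mol reaction energy at B3LYP-D3(BJ)/def2-SVP in the gas phase, in electronic energy, between the separate, relaxed molecules of the two sides. Next comes a -22.8 kcal/mol reaction energy at B3LYP/def2-SVP//B3LYP-D3(BJ)/def2-SVP in the gas phase, in electronic energy, between the separate, relaxed molecules of the two sides. Then stand a -28.8 kcal/mol reaction energy at B3LYP-D3(BJ)/6-31G(d)//B3LYP-D3(BJ)/def2-SVP in the gas phase, in electronic energy, between the separate, relaxed molecules of the two sides and a -28.3 kcal/mol reaction energy at M06-2X/6-31G(d)//B3LYP-D3(BJ)/def2-SVP in the gas phase, in electronic energy, between the separate, relaxed molecules of the two sides. The remaining two are a -27.4 kcal/mol reaction energy at M06-2X/def2-TZVP//B3LYP-D3(BJ)/def2-SVP in the gas phase, in electronic energy, between the separate, relaxed molecules of the two sides and a -33.0 kcal/mol reaction energy at PBE0-D3(BJ)/def2-SVP//B3LYP-D3(BJ)/def2-SVP in the gas phase, in electronic energy, between the separate, relaxed molecules of the two sides.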